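The ring in which the bonds change belongs to the saddle point of `CC(=O)[N-:7]/[N+:4](C)=[N:5]/C.c1ccc([C:3]#[CH:1])nc1>>CC(=O)[N:7]1[N:4](C)[N:5](C)[C:3](c2ccccn2)=[CH:1]1`: there the reacting atoms N7, N4, N5, C3 and C1 form a ring of five atoms. As drawn, from left to right, this step is a 1,3-dipolar cycloaddition of an azimine to an alkyne.

What has to be known before any energy? To begin with, what the drawing itself says. In the azimine, N7 carries the acetyl group and the formal negative charge, N4 carries a methyl group and the formal positive charge, and N5 carries the other methyl group. In the alkyne, C1 is the end carbon with its hydrogen, and C3 bears the pyridine ring. N5-C3 is a new bond, and N7-C1 is a new bond. N5-N4 drops to a single bond. C3-C1 is drawn as a triple bond on the left and as a double bond in the ring of the product, `CC(=O)N1C=C(c2ccccn2)N(C)N1C`.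

The saddle point and the minima on both sides were optimised at B3LYP-D3(BJ)/def2-SVP, and every other level is a single point on those geometries. A barrier is always a barrier at some level. So the open questions are these. How high is the barrier at the level of the geometry? What do the other levels give for this saddle point? What do they give for the reaction energy? And how large is each shift, and in which direction?

Each number needs its terms. Unless something else is named, an energy here is an electronic energy at B3LYP-D3(BJ)/def2-SVP in the gas phase, and a barrier is counted from the separated molecules.

The geometry's own level comes first, and the calculation gives a barrier of 2.1 kcal/mol in electronic energy above the separated molecules at B3LYP-D3(BJ)/def2-SVP in the gas phase. Does that number depend on the basis set? A single point with a different basis set yields a barrier of 2.3 kcal/mol in electronic energy above the separated molecules at B3LYP-D3(BJ)/6-31G(d)//B3LYP-D3(BJ)/def2-SVP in the gas phase. And with a different functional and a different basis set? The next single point returns a barrier of 6.0 kcal/mol in electronic energy above the separated molecules at PBE0-D3(BJ)/def2-TZVP//B3LYP-D3(BJ)/def2-SVP in the gas phase. One last level remains, and its single point delivers a barrier of 10.2 kcal/mol in electronic energy above the separated molecules at ωB97X-D/def2-TZVP//B3LYP-D3(BJ)/def2-SVP in the gas phase.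

Now the other end of the step: what separates the two reactants from the product? The geometry's own level has a reaction energy in electronic energy between the separate, relaxed molecules of the two sides at B3LYP-D3(BJ)/def2-SVP in the gas phase that comes to -70.9 kcal/mol. The first single point has a reaction energy in electronic energy between the separate, relaxed molecules of the two sides at B3LYP-D3(BJ)/6-31G(d)//B3LYP-D3(BJ)/def2-SVP in the gas phase that comes to -69.1 kcal/mol. The second has a reaction energy in electronic energy between the separate, relaxed molecules of the two sides at PBE0-D3(BJ)/def2-TZVP//B3LYP-D3(BJ)/def2-SVP in the gas phase that comes to -70.2 kcal/mol. The third has a reaction energy in electronic energy between the separate, relaxed molecules of the two sides at ωB97X-D/def2-TZVP//B3LYP-D3(BJ)/def2-SVP in the gas phase that comes to -67.0 kcal/mol.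

What separates each of the barriers from the one at the geometry's own level? Take the single points in the same order. At the first, set against B3LYP-D3(BJ)/def2-SVP, B3LYP-D3(BJ)/6-31G(d)//B3LYP-D3(BJ)/def2-SVP moves the barrier, counted from the separated molecules, by 0.2 kcal/mol, which counts as about the same, both in electronic energy in the gas phase. At the second, set against B3LYP-D3(BJ)/def2-SVP, PBE0-D3(BJ)/def2-TZVP//B3LYP-D3(BJ)/def2-SVP raises the barrier, counted from the separated molecules, by 3.8 kcal/mol, both in electronic energy in the gas phase. At the third, set against B3LYP-D3(BJ)/def2-SVP, ωB97X-D/def2-TZVP//B3LYP-D3(BJ)/def2-SVP raises the barrier, counted from the separated molecules, by 8.1 kcal/mol, both in electronic energy in the gas phase.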